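In `[H]/[N:5]=[C:2](/O)[CH:4](N)[CH:3]=O>>N/[CH:4]=[C:2](\O)[NH:5][CH:3]=O`, C3-N5 has to form and C4-C3 has to break. Steps of two public data sets, computed anew, with the same pattern of forming, breaking and order-changing bonds between the same elements make up its class. The reactant is an open chain of three carbon atoms, with C4 in the middle, joined to C2 on one side and to C3 on the other. C2 is the carbon of an imidic acid unit: it carries a hydroxyl group, and a double bond joins it to N5, which bears one hydrogen. C4 is a saturated carbon that bears an amino group and one hydrogen besides its two carbon neighbours. C3 is the carbon of an aldehyde group, with its oxygen and its one hydrogen. The molecule has no ring and no formal charge. Along the chain as drawn, N5 lies three bonds from C3, by way of C2 and C4. In this step, C4-C3 breaks and C3-N5 forms, which takes the aldehyde carbon off C4 and places it on N5. C4-C2 rises to a double bond, and C2-N5 drops to a single bond. At the saddle point the reacting atoms C3, C4, C2 and N5 form a ring of four atoms. The hydroxyl group stays on C2, the amino group stays on C4, and no hydrogen changes its atom. New in the product is a carbon-carbon double bond with the amino group at one end and the hydroxyl group at the other, and an amide in which N5 bears the formyl group and its hydrogen. Reactant and product are isomers. Barriers from the minimum at the reactant end of the path, in electronic energy, in the gas phase, on geometries optimised at B3LYP-D3(BJ)/def2-SVP. The barrier of this step: 53.2 kcal/mol at B3LYP/def2-SVP; 53.0 kcal/mol at B3LYP-D3(BJ)/def2-SVP; the move, -0.2 kcal/mol. That move has a median of -0.1 kcal/mol in its class (282 steps computed alike) and runs from -0.8 kcal/mol to +0.5 kcal/mol in eight of ten: this step lies inside that span. A small median move, -0.1 kcal/mol: what counts on a next step of this class computed alike is the allowance, 0.7 kcal/mol around the barrier at B3LYP/def2-SVP with the median added: it held in eight of ten or more of these steps. For this step the sum is 53.1 kcal/mol and the barrier at B3LYP-D3(BJ)/def2-SVP 53.0 kcal/mol: 0.1 kcal/mol apart, within the allowance; without the median added the miss is 0.2 kcal/mol; this step is one of the 282 steps counted.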